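`CC(C)[CH2:1][B:2]1OCCO1.C[C:4](=[O:9])[OH:6]`

The boron atom B2 of `CC(C)[CH2:1][B:2]1OCCO1` sits in a five-membered ring, bonded to two oxygen atoms, and it carries the methylene carbon C1, which is joined to an isopropyl group. In `C[C:4](=[O:9])[OH:6]` the carbon C4 bears a methyl group, the doubly bonded oxygen O9 and the oxygen O6, which carries the hydrogen H6. The reaction as drawn is `CC(C)[CH2:1][B:2]1OCCO1.C[C:4](=[O:9])[OH:6]>>CC(C)[CH3:1].C[C:4]([O:9][B:2]1OCCO1)=[O:6]`. As drawn, from left to right, this step is a protonolysis of a carbon-boron bond by a carboxylic acid through a six-membered ring. Two bonds form, B2-O9 and C1-H6, and two break, B2-C1 and H6-O6. In the drawn structures O6-C4 rises to a double bond and C4-O9 drops to a single bond.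

From the structures one would expect the empty p orbital on B2 to take up O9 with little resistance. The forecaster reasoned that this coordination would come first and that B2-O9 would be largely made in a preliminary stage. The forecaster judged that C1 is a saturated primary carbon and a very poor base. It argued that the proton transfer and the cleavage of B2-C1 would be the difficult part and would come late. The transition state should therefore lie toward the product side. The barrier was expected to be governed by the strong bond B2-C1 and by the reluctance of C1 to accept a proton. The path was expected to run in two stages: early coordination, then a concerted proton shift with rupture of B2-C1.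

Now the calculation, which follows the atoms from the reactant end to the product end. Barriers are counted from the complex of the two partners; unless something else is named they are given in electronic energy, in the gas phase, at B3LYP-D3(BJ)/def2-SVP. The bond orders are of Wiberg's kind, in the IAO basis. Attention goes to B2-O9 and H6-O6: at 1% of the stretch of the path in which the bonds change the electronic energy at B3LYP-D3(BJ)/def2-SVP in the gas phase is 16.4 kcal/mol above the complex of the two partners, with B2-O9 at 2.07 Å (bond order 0.24), C1-H6 at 2.20 Å (0.02), B2-C1 at 1.59 Å (0.95), H6-O6 at 0.98 Å (0.80). Then C1-H6 and B2-C1 are the bonds to watch: at 49% of that stretch the energy is 27.5 kcal/mol, with B2-O9 at 1.61 Å (bond order 0.59), C1-H6 at 1.70 Å (0.09), B2-C1 at 1.72 Å (0.84), H6-O6 at 1.01 Å (0.70). The point at 49% of that stretch is not the path's end: its energy stands 38.7 kcal/mol above the minimum at the product end of the path. The path has a -11.2 kcal/mol reaction energy in electronic energy between the minima at the two ends of the path at B3LYP-D3(BJ)/def2-SVP in the gas phase.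

Where does the transition state lie? The transition state comes at 60% of the stretch of the path in which the bonds change. The blind forecast that the transition state would be late does not hold: judged by how far the bond changes have come, the transition state is central. How high does the path climb there? The calculation gives a 37.0 kcal/mol barrier in electronic energy above the complex of the two partners at B3LYP-D3(BJ)/def2-SVP in the gas phase. Beside it stands a 36.5 kcal/mol barrier in electronic energy above the complex of the two partners at ωB97M-V/def2-TZVP//B3LYP-D3(BJ)/def2-SVP in the gas phase. On the barrier, the blind forecast of 35.0 kcal/mol for the barrier in electronic energy above the complex of the two partners at B3LYP-D3(BJ)/def2-SVP in the gas phase came out 2.0 kcal/mol too low, which counts as a hit. At boron, B2-O9 is further along than B2-C1 at the transition state. For C1, at the transition state, B2-C1 and C1-H6 are about equally far along. The sequence: the blind forecast that B2-O9 would change before B2-C1 along the path has the numbers leaning in its favour: they put B2-O9 ahead, though not by enough on every measure for a firm call. The forecast that the path would run in two stages does not hold: the path runs in one stage.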